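What happens to the barrier of one step when the structures stay the same and only the level of theory is changed?

Start with the ring of atoms in which the bonds change, and read it off the step as drawn: `c1csc([C:8]#[N+:4][O-:9])c1.C1[CH:6]=[CH:7]1>>c1csc([C:8]2=[N:4][O:9][C@@H:7]3C[C@H:6]23)c1`. At the saddle point the reacting atoms form a ring of five atoms: C8, N4 and O9 from the first molecule, C6 and C7 from the second. As drawn, from left to right, this step is a 1,3-dipolar cycloaddition of a nitrile oxide to an alkene.

Now go through the drawing atom by atom. C8 carries the thiophene ring and is tied to N4 by a triple bond, and N4 carries O9; N4 bears the positive charge and O9 the negative one. In the second molecule, C6 and C7 share a double bond inside a three-membered ring closed by a methylene group. Two bonds form: C8-C6 and O9-C7. C6-C7 drops to a single bond, and C8-N4 is drawn double on the right-hand side. The three-membered ring is still there in the product, now sharing C6 and C7 with the new ring.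

The saddle point and the minima on both sides were optimised at B3LYP-D3(BJ)/def2-SVP, and every other level is a single point on those geometries. How high is the barrier at each level? What reaction energy does each level give? In which direction, and by how much, does each level differ from the level of the geometry?

For all that comes, unless the sentence names something else, read every energy as electronic energy at B3LYP-D3(BJ)/def2-SVP in the gas phase and every barrier as measured from the separated molecules. Take the barrier to begin with. Level after level on the same structures (the saddle point and the minima on both sides, from B3LYP-D3(BJ)/def2-SVP), the barrier in electronic energy above the separated molecules in the gas phase reads 5.7 kcal/mol at B3LYP-D3(BJ)/def2-SVP, 11.6 kcal/mol at B3LYP/def2-SVP and 10.0 kcal/mol at ωB97X-D/6-311+G(d,p).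

Now the two ends of the path, product against reactants, in the same order of levels. The level of the geometry comes with a reaction energy of -69.4 kcal/mol at B3LYP-D3(BJ)/def2-SVP in the gas phase, in electronic energy, between the separate, relaxed molecules of the two sides. Next stands a reaction energy of -63.6 kcal/mol at B3LYP/def2-SVP//B3LYP-D3(BJ)/def2-SVP in the gas phase, in electronic energy, between the separate, relaxed molecules of the two sides. The third entry is a reaction energy of -73.3 kcal/mol at ωB97X-D/6-311+G(d,p)//B3LYP-D3(BJ)/def2-SVP in the gas phase, in electronic energy, between the separate, relaxed molecules of the two sides.

Back to the barrier, and to the differences between levels. The names of the first two levels differ by a dispersion term. At B3LYP-D3(BJ)/def2-SVP, in electronic energy, the D3(BJ) dispersion term lowers the barrier, counted from the separated molecules, by 5.9 kcal/mol. The remaining level carries a different name and a different basis set. With B3LYP-D3(BJ)/def2-SVP as the reference, ωB97X-D/6-311+G(d,p)//B3LYP-D3(BJ)/def2-SVP gives a barrier, counted from the separated molecules, that is 4.3 kcal/mol higher, in electronic energy in the gas phase.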